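A: Take the position of a forecaster who is shown only drawings. It had the reactant `C=C=CCC(N)=O`, the product `C=CC(=C)C(N)=O`, the list of changing bonds, the level and the medium. It had no number from any calculation.

B: Then read me the drawings, with labels.

A: The labelled reaction is `C=[C:1]=[CH:9][CH2:3][C:5](N)=O>>C=[C:1]([C:5](N)=O)[CH:9]=[CH2:3]`. In the reactant the amide carbon C5 is bonded to the methylene carbon C3. C3 is bonded to C9, and C9 is doubly bonded to C1, the middle carbon of the allene. In the product C5 is bonded to C1.

B: So C5-C1 forms and C3-C5 breaks. What of the carbons between them?

A: C3-C9 rises to a double bond, and C9-C1 drops to a single bond. The reacting atoms C5, C3, C9 and C1 make a ring of four atoms at the saddle point.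

B: How did the forecaster argue from that?

A: The forecaster pictured C5 bridging the three-carbon unit and partly bonded to both of its outer carbons. It reasoned that a migrating group held between two carbons would give a symmetric arrangement, so the transition state should be central. Both partial bonds were expected to be stretched, with the breaking one expected to be slightly shorter than the forming one.

B: And the height of the barrier?

A: The forecaster judged a shift of a carbon group of this kind to be electronically unfavourable, so the barrier should be high. It thought the amide carbon could accept density from the allene carbon, and that oxygen and nitrogen would stabilise the migrating fragment. That help was expected to bring the barrier below what an alkyl shift would need.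

B: Now the calculation. What does the geometry at the saddle point show?

A: The calculation gives 2.05 Å for C5-C1 and 2.13 Å for C3-C5 at the transition state.

B: Before you quote bond orders, say what they are.

A: On definitions: bond orders are Wiberg bond orders in the IAO basis and charges are IAO charges, at B3LYP-D3(BJ)/def2-SVP on the data set's geometries. The two partial bonds show a bond order of 0.42 for C5-C1 at the transition state and a bond order of 0.41 for C3-C5. On the shares of change: on average the two forming and breaking bonds stand at 50% of their change in bond order.

B: And the energies, with their convention?

A: On the convention: unless something else is named, an energy here is an electronic energy at B3LYP-D3/TZVP in the gas phase, and a barrier is counted from the reactant as the data set optimised it on its own. The RGD1 data set gives the energies, at B3LYP-D3/TZVP; ours, on the set's geometries, are the bond orders and charges, at B3LYP-D3(BJ)/def2-SVP; the set assigned the saddle point to this reaction with a trained classifier, and it reports no path followed from it at a DFT level. The calculation gives a barrier in electronic energy at B3LYP-D3/TZVP in the gas phase (above the reactant as the data set optimised it on its own) that comes to 75.0 kcal/mol.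

B: What about the two sides against each other?

A: The calculation gives a reaction energy of -10.6 kcal/mol in electronic energy at B3LYP-D3/TZVP in the gas phase (between the molecules of the two sides, each as the data set optimised it on its own). For the way back it gives a reverse barrier in electronic energy at B3LYP-D3/TZVP in the gas phase (above the product as the data set optimised it on its own) that comes to 85.6 kcal/mol.

B: Then the verdicts, item by item. The forming bond?

A: On C5-C1: the blind forecast of 2.22 Å for C5-C1 at the transition state came out 0.17 Å too long.

B: The breaking bond?

A: On C3-C5: the forecast of 2.12 Å for C3-C5 came out 0.01 Å too short, which counts as a hit.

B: The position of the transition state?

A: On that: the blind forecast that the transition state would be central holds: this is a central transition state.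

B: And the barrier?

A: On the barrier: the blind forecast of 38.0 kcal/mol for the barrier in electronic energy at B3LYP-D3/TZVP in the gas phase (above the reactant as the data set optimised it on its own) came out 37.0 kcal/mol too low.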